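The bonds to be made and broken, named by their atom labels, are read from the labelled reaction `CC(=O)OC[C:1]1=[CH:9][CH:8]=[CH:3][S:7][C:5]1(C)C>>CC(=O)OC[C:1](/[CH:9]=[CH:8]\[CH:3]=[S:7])=[C:5](C)C`. As drawn, from left to right, this step is a six-electron ring opening of a 2H-thiopyran, in which the bond from sulfur to the saturated ring carbon breaks, to an open-chain thiocarbonyl compound with a cis middle double bond. The reactant is a six-membered ring of C1, C9, C8, C3, S7 and C5, with double bonds drawn at C1-C9 and C8-C3 and a single bond at C9-C8. S7 is joined to C3 and to C5. C5 bears two methyl groups, and C1, its ring neighbour, bears an acetoxymethyl group, whose methylene carbon links the ester oxygen to the ring. C9, C8 and C3 each bear one hydrogen. S7-C5 breaks, and the ring opens to the product `CC(=O)OC[C:1](/[CH:9]=[CH:8]\[CH:3]=[S:7])=[C:5](C)C`. S7-C3 rises to a double bond, and S7 now bears C3 alone. C5-C1 rises to a double bond, which leaves C5 as the dimethyl-substituted end of a new alkene. C9-C8 rises to a double bond. C1-C9 drops to a single bond, and C8-C3 drops to a single bond. Electronic energies in the gas phase, barriers from the reactant at its lowest located minimum; both levels on geometries from B3LYP-D3(BJ)/def2-SVP. Between B3LYP-D3(BJ)/def2-SVP and B3LYP-D3(BJ)/def2-TZVP this step's barrier moves by +1.0 kcal/mol: from 22.3 kcal/mol to 23.3 kcal/mol. The moves of 290 steps computed alike in its class have the median +0.3 kcal/mol; the middle eight tenths reach from +0.1 kcal/mol to +0.7 kcal/mol: this step lies over the upper end of that span. The class's median move, +0.3 kcal/mol, is slight, and the allowance is what counts; take the barrier at B3LYP-D3(BJ)/def2-SVP of a next step computed alike and add the median of its class; the barrier at B3LYP-D3(BJ)/def2-TZVP should lie within 0.4 kcal/mol of that: in the class itself that held for eight of ten or more of the steps. Before anything is added, this step's two barriers stand 1.0 kcal/mol apart; adding the median gives 22.6 kcal/mol and leaves 0.7 kcal/mol: outside the allowance. This step is itself among the 290 steps counted. B3LYP-D3(BJ)/def2-TZVP puts this step's barrier too low: on the same geometries ωB97M-V/def2-TZVP gives 30.7 kcal/mol.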